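`C[S@@:6](=[O:9])[C:7](C)(C)[CH2:2]C(F)(F)F`

Study notes, structures first. S6 carries a methyl group and O9, and its third bond goes to C7. C7 carries two methyl groups and no hydrogen. Its neighbour C2 carries the trifluoromethyl group and H2, the hydrogen that moves.

Written out, the step is `C[S@@:6](=[O:9])[C:7](C)(C)[CH2:2]C(F)(F)F>>C[S:6][OH:9].C[C:7](C)=[CH:2]C(F)(F)F`.

Reading the two sides against each other: H2-O9 forms, while H2-C2 and C7-S6 break. C2-C7 rises to a double bond, and S6-O9 drops to a single bond. S6 leaves with its methyl group, O9 and H2 in one product, and C7 and C2 stay in the other.

As drawn, from left to right, this step is a sulfoxide syn elimination.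

What would the structures alone lead one to think? One would expect the fully substituted C7 to give up its bond to S6 readily. The forecaster reasoned that the trifluoromethyl group on C2 would make H2 easier to pass to O9. It concluded that both effects would ease the step.

For the energy of the whole change, the forecaster reasoned that one molecule splitting into two would be uphill in electronic energy. It argued that a strong carbon-sulfur bond would go and that a weaker oxygen-hydrogen bond would come, but it was mistaken about the strengths, as the oxygen-hydrogen bond is the stronger of the two. It thought the cost should stay smaller than for a primary case. It expected the trifluoromethyl group on the new double bond to add to that cost.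

Now the numbers, and first the convention behind them. Unless the sentence names something else, read every energy as electronic energy at ωB97M-V/def2-TZVP on geometries from B3LYP-D3(BJ)/def2-SVP in the gas phase and every barrier as measured from the reactant at its lowest located minimum.

The saddle point sits at a 31.0 kcal/mol barrier at ωB97M-V/def2-TZVP//B3LYP-D3(BJ)/def2-SVP in the gas phase, in electronic energy, above the reactant at its lowest located minimum. The blind forecast of 28.0 kcal/mol for the barrier in electronic energy above the reactant at its lowest located minimum at ωB97M-V/def2-TZVP//B3LYP-D3(BJ)/def2-SVP in the gas phase was 3.0 kcal/mol too low.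

Next question: where does the count start? The path has a starting point of its own. Counting from that one gives a 29.3 kcal/mol barrier at ωB97M-V/def2-TZVP//B3LYP-D3(BJ)/def2-SVP in the gas phase, in electronic energy, above the minimum at the reactant end of the path.

Then the level of theory, with the structures left alone. Level after level on the same structures (the saddle point and the minima on both sides, from B3LYP-D3(BJ)/def2-SVP), the barrier in electronic energy above the reactant at its lowest located minimum in the gas phase reads 19.1 kcal/mol at B3LYP-D3(BJ)/def2-SVP, 25.8 kcal/mol at B3LYP-D3(BJ)/def2-TZVP, 26.0 kcal/mol at ωB97X-D/6-311+G(d,p), 31.0 kcal/mol at ωB97X-D/def2-TZVP and 31.0 kcal/mol at ωB97M-V/def2-TZVP.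

Now each shift against the level that made the geometries. Taking the first pair, going from B3LYP-D3(BJ)/def2-SVP to B3LYP-D3(BJ)/def2-TZVP//B3LYP-D3(BJ)/def2-SVP, in electronic energy in the gas phase, raises the barrier, counted from the reactant at its lowest located minimum, by 6.7 kcal/mol. For the next pair, going from B3LYP-D3(BJ)/def2-SVP to ωB97X-D/6-311+G(d,p)//B3LYP-D3(BJ)/def2-SVP, in electronic energy in the gas phase, raises the barrier, counted from the reactant at its lowest located minimum, by 6.9 kcal/mol. And for the last one worth noting, going from B3LYP-D3(BJ)/def2-SVP to ωB97X-D/def2-TZVP//B3LYP-D3(BJ)/def2-SVP, in electronic energy in the gas phase, raises the barrier, counted from the reactant at its lowest located minimum, by 11.9 kcal/mol.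

Finally, where the step leads. The path ends with a 10.2 kcal/mol reaction energy at ωB97M-V/def2-TZVP//B3LYP-D3(BJ)/def2-SVP in the gas phase, in electronic energy, between the minima at the two ends of the path. The same two minima show a 2.0 kcal/mol reaction energy at B3LYP-D3(BJ)/def2-SVP in the gas phase, in electronic energy, between the minima at the two ends of the path. The products come with an 18.1 kcal/mol reaction energy at ωB97M-V/def2-TZVP//B3LYP-D3(BJ)/def2-SVP in the gas phase, in electronic energy, between the separate, relaxed molecules of the two sides. The blind forecast of 10.0 kcal/mol for the reaction energy in electronic energy between the separate, relaxed molecules of the two sides at ωB97M-V/def2-TZVP//B3LYP-D3(BJ)/def2-SVP in the gas phase was 8.1 kcal/mol too low.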